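Let us put `N[C:1](=O)[CH2:4][NH:6][N:9]=[O:7]` on the board and begin where the forecaster began. On seeing the structures, the forecaster pictured a group transfer through a cycle of four atoms. The products are `[NH:6]=[CH2:4]` and `N[C:1](=O)[N:9]=[O:7]`. Reading the drawing, C1-N9 forms, C4-C1 breaks and N6-N9 breaks, and C4-N6 rises to a double bond. The four atoms of the cycle are C1, C4, N6 and N9, and O7 stays outside it.

Now the reasoning. The forecaster argued that a closed exchange among four centres would have no favourable orbital topology. It reasoned that the nitroso nitrogen should be a poor migrating centre, since it would carry a lone pair and belong to a polar double bond to oxygen. The forecaster thought that the bond between the two nitrogens would be somewhat delocalised at the start and would resist stretching. Some help was expected from an electrophilic amide carbon and from the amine lone pair, which should push into the growing imine. The forecaster judged that this help would not change the class of the barrier, and it expected a value of the kind that goes with four-centre exchanges of single bonds.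

On geometry, the forecaster reasoned that attack on an amide carbon would be reluctant, so the new bond should still be long at the saddle point. The bond between the nitrogens was expected to be clearly stretched from its starting length. With making and breaking both pictured as partway done, the forecaster concluded that the saddle point would lie in the middle of the path.

We turn to the calculation, bond by bond. The new contact comes out as a C1-N9 distance of 1.98 Å at the transition state, on its way to a C1-N9 distance of 1.54 Å at the product end of the path. For this contact, the blind forecast of 1.95 Å for C1-N9 at the transition state is 0.03 Å shorter than the calculated value and counts as a hit. The nitrogen pair starts with an N6-N9 distance of 1.32 Å at the reactant end of the path, and the optimised saddle point has an N6-N9 distance of 1.81 Å at the transition state. The forecast of 1.85 Å for N6-N9 is 0.04 Å longer than the calculated value and counts as a hit. The carbon pair goes from a C4-C1 distance of 1.54 Å at the reactant end of the path to a C4-C1 distance of 2.07 Å at the transition state.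

How do the two breaking bonds move along the path? We find that along the path N6-N9 and C4-C1 change together, and the path has a single stage.

Lengths are one measure, and we want bond orders beside them. A word on terms: by bond order is meant the Wiberg bond order in the IAO basis, by charge the IAO charge, at B3LYP-D3(BJ)/def2-SVP. In these terms C1-N9 has covered 44% of the way to its product bond order at the transition state. For the two others, C4-C1 has covered 61% of the way to its product bond order, and N6-N9 has covered 59% of the way to its product bond order. Across the set, on average the three forming and breaking bonds stand at 55% of their change in bond order, with a synchronicity of 0.90 at the transition state. Where on the path does that place the saddle point? The blind forecast that the transition state would be central holds: this is a central transition state.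

What remains is the height. Our convention: unless something else is named, an energy here is an electronic energy at ωB97M-V/def2-TZVP on geometries from B3LYP-D3(BJ)/def2-SVP in the gas phase, and a barrier is counted from the minimum at the reactant end of the path. Between its ends the step shows a 34.1 kcal/mol reaction energy in electronic energy between the minima at the two ends of the path at ωB97M-V/def2-TZVP//B3LYP-D3(BJ)/def2-SVP in the gas phase. The climb to the saddle point comes out as a 72.1 kcal/mol barrier in electronic energy above the minimum at the reactant end of the path at ωB97M-V/def2-TZVP//B3LYP-D3(BJ)/def2-SVP in the gas phase. On that height, the blind forecast of 52.0 kcal/mol for the barrier in electronic energy above the minimum at the reactant end of the path at ωB97M-V/def2-TZVP//B3LYP-D3(BJ)/def2-SVP in the gas phase lies 20.1 kcal/mol under the calculated value.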